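`CC(C)C[C@@H:2]1[CH:5]=[CH:3][S:1]1>>CC(C)C/[CH:2]=[CH:5]/[CH:3]=[S:1]`

`Fc1ccc([C@H:2]2[CH:5]=[CH:3][S:1]2)cc1>>Fc1ccc(/[CH:2]=[CH:5]/[CH:3]=[S:1])cc1`

The two reactions shown share their class: either one, taken from left to right as drawn, is a four-electron ring opening of a 2H-thiete.

The single change between the two reactions is the group on C2: isobutyl in the isobutyl member, 4-fluorophenyl in the 4-fluorophenyl member. The rest I note once, for both. The left-hand side of each reaction is a four-membered ring with one sulfur atom and one carbon-carbon double bond. The ring atoms are S1, C2, C5 and C3 in sequence, and the double bond lies between C3 and C5. The right-hand side is an open chain with a carbon-sulfur double bond at its end. S1-C2 breaks, so the ring opens. C2-C5 rises to a double bond. S1-C3 rises to a double bond. C3-C5 drops to a single bond. The changed group sits directly on C2, one of the atoms whose bonds change, on both sides: on the left C2 is a ring atom, on the right it is a chain atom at the far end from S1. In the isobutyl member the atom attached to C2 is a methylene carbon, and the branch point lies one carbon further off. In the 4-fluorophenyl member the attached atom is a carbon of the benzene ring, and the fluorine stands para to it.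

For both members the reaction energy is taken between the reactant and the product, each at its lowest located minimum, right-hand side less left-hand side; a difference of 1.0 kcal/mol or less is too close to call; above that, the lower reaction energy is the more negative or less positive one; the four numbers rest on the structures optimised at B3LYP-D3(BJ)/def2-SVP, on which the harmonic frequencies are computed at the same level; what is compared throughout is the reaction energy at B3LYP-D3(BJ)/def2-SVP in the gas phase; the conditions behind a free energy are an ideal gas at 1 atm for each molecule, and 298.15 K.

The isobutyl member's reaction energy in electronic energy amounts to -10.5 kcal/mol, the 4-fluorophenyl member's to -14.7 kcal/mol: the 4-fluorophenyl member is lower in reaction energy by 4.2 kcal/mol.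

The isobutyl member has a reaction energy of -11.6 kcal/mol in free energy, the 4-fluorophenyl member one of -15.1 kcal/mol: the 4-fluorophenyl member is lower in reaction energy by 3.5 kcal/mol.

The difference, the 4-fluorophenyl member's reaction energy less the isobutyl member's, is what a formal exchange would cost or give: the 4-fluorophenyl member's reaction forwards together with the isobutyl member's backwards.

On going from electronic energy to free energy the reaction energy of the isobutyl member shifts by -1.1 kcal/mol, the one of the 4-fluorophenyl member by -0.4 kcal/mol; the difference was -4.2 kcal/mol and becomes -3.5 kcal/mol: a change of 0.7 kcal/mol.

For this class the count runs over 35 pairs, which draw on 31 reactions: a pair's difference changes by a median of 0.3 kcal/mol, against 0.4 kcal/mol for a reaction energy alone, both as sizes; in eight pairs out of ten the change is 0.7 kcal/mol or less; of 26 pairs with a lower member in electronic energy, that member is still the lower in free energy in 26, the other one in none, and the call is too close in none; this pair is part of that count.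

In the case of one more pair from this class, no correction is applied: the difference in electronic energy is taken over in free energy, and eight times out of ten that misses by 0.7 kcal/mol or less; of the 26 ranked pairs the ranking survives in 26; the 0.3 kcal/mol of a difference compares with 0.4 kcal/mol for a reaction energy on its own: larger, though not double; agreement between the two settings is counted; the accuracy of the harmonic treatment is a separate matter.

Held against that rule, this pair's difference changes by 0.7 kcal/mol, within the rule's 0.7 kcal/mol; and the 4-fluorophenyl member keeps the lower reaction energy from electronic energy to free energy.

How often such an estimate holds was counted on some computed cases of the class; for further cases it may hold less often.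

On the same geometries the more reliable ωB97M-V/def2-TZVP gives electronic reaction energies of -4.8 kcal/mol for the isobutyl member and -7.1 kcal/mol for the 4-fluorophenyl member.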